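What does "the barrier" of the step below mean, given that one saddle point can be quoted as several different numbers?

The step is `C[C@H:6]1[CH:9]=[C:4](c2cccc([N+](=O)[O-])c2)[CH2:7][N:5]=[N:2]1>>C/[CH:6]=[CH:9]\[C:4](c1cccc([N+](=O)[O-])c1)=[CH2:7].[N:5]#[N:2]`. The reactant is a six-membered ring with two neighbouring nitrogen atoms joined by a double bond. N2 is bonded to C6, which carries a methyl group and a hydrogen. N5 is bonded to C7, a methylene carbon. C7 sits next to C4, which carries a nitrophenyl group and is double-bonded to C9. The drawing shows two bonds breaking, C6-N2 and C7-N5. On the carbon side, C6-C9 rises to a double bond, C4-C7 rises to a double bond, and C9-C4 drops to a single bond; on the nitrogen side, N2-N5 rises to a triple bond.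

The step drawn here, read from left to right, is a retro-Diels-Alder loss of dinitrogen from a 3,6-dihydropyridazine to a diene.

How high is the saddle point of this step? From which minimum is that height counted? How far does the number move from one level of theory to another? And where does the step end?

The level is ωB97M-V/def2-TZVP//B3LYP-D3(BJ)/def2-SVP in the gas phase and the energies are given in electronic energy, unless something else is named; a barrier is counted from the reactant at its lowest located minimum. The step has a barrier of 17.6 kcal/mol in electronic energy above the reactant at its lowest located minimum at ωB97M-V/def2-TZVP//B3LYP-D3(BJ)/def2-SVP in the gas phase.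

The reactant is one molecule, so the count involves no pair of separated partners. The path from the saddle point ends on a minimum on the reactant side, and that minimum is a starting point of its own. The same saddle point carries a barrier of 16.0 kcal/mol in electronic energy above the minimum at the reactant end of the path at ωB97M-V/def2-TZVP//B3LYP-D3(BJ)/def2-SVP in the gas phase.

What do other levels give for the same structures? On the geometries optimised at B3LYP-D3(BJ)/def2-SVP, the saddle point's and those of the minima on both sides, the barrier in electronic energy above the reactant at its lowest located minimum in the gas phase comes to 13.7 kcal/mol at B3LYP-D3(BJ)/def2-SVP, 17.9 kcal/mol at PBE0-D3(BJ)/def2-SVP, 16.7 kcal/mol at PBE0-D3(BJ)/def2-TZVP and 17.6 kcal/mol at ωB97M-V/def2-TZVP. Two of these entries can also be set against the level of the geometries themselves. In electronic energy in the gas phase, the change from B3LYP-D3(BJ)/def2-SVP to PBE0-D3(BJ)/def2-SVP//B3LYP-D3(BJ)/def2-SVP raises the barrier, counted from the reactant at its lowest located minimum, by 4.2 kcal/mol. In electronic energy in the gas phase, the change from B3LYP-D3(BJ)/def2-SVP to PBE0-D3(BJ)/def2-TZVP//B3LYP-D3(BJ)/def2-SVP raises the barrier, counted from the reactant at its lowest located minimum, by 3.0 kcal/mol.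

The last question concerns the far side of the saddle point, where the diene and dinitrogen stand. The step has a reaction energy of -31.8 kcal/mol in electronic energy between the minima at the two ends of the path at B3LYP-D3(BJ)/def2-SVP in the gas phase. It also has a reaction energy of -36.5 kcal/mol in electronic energy between the minima at the two ends of the path at ωB97M-V/def2-TZVP//B3LYP-D3(BJ)/def2-SVP in the gas phase.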